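The bonds to be made and broken stand in `Clc1ccccc1[C:9]1=[C:2](Cl)[C:7](=[O:6])[C:4](=[O:5])[O:8]1>>[O+:5]#[C-:4].Clc1ccccc1[C:9](=[O:8])[C:2](Cl)=[C:7]=[O:6]`: O8-C4 and C4-C7 break, and what is made is bond order between atoms already joined. As drawn, from left to right, this step is a loss of carbon monoxide from a furan-2,3-dione to an alpha-oxoketene.

The reactant, `[O:5]=[C:4]1[O:8][C:9](c2ccccc2Cl)=[C:2](Cl)[C:7]1=[O:6]`, is a five-membered ring with one oxygen in it and two neighbouring carbonyl groups on it. Going round the ring from the oxygen, O8 is bonded to C4, C4 to C7, C7 to C2, C2 to C9, and C9 back to O8. C4 carries O5 as a carbonyl oxygen and is the ester carbon of the ring, bonded to O8 on one side and to C7 on the other. C7 carries O6 as the ketone oxygen. C2 carries a chlorine. C9 carries a phenyl ring with a chlorine on the carbon next to the point of attachment. C2 and C9 are joined by the one carbon-carbon double bond of the five-membered ring.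

O8-C4 and C4-C7 are the two bonds that tie C4 into the ring, and their breaking opens it. C4 departs with O5 as `[C-:4]#[O+:5]`, drawn with a triple bond, a positive charge on O5 and a negative charge on C4. The other product, `[O:6]=[C:7]=[C:2](Cl)[C:9](=[O:8])c1ccccc1Cl`, is an open chain. In it O8-C9 rises to a double bond, C2-C9 drops to a single bond, and C7-C2 rises to a double bond. C9 now bears a carbonyl oxygen, and C7 stands between two double bonds, to C2 and to O6.

Geometries from B3LYP-D3(BJ)/def2-SVP; on them electronic energies in the gas phase, barriers from the reactant at its lowest located minimum. 32.2 kcal/mol at B3LYP/def2-SVP, 31.3 kcal/mol at B3LYP-D3(BJ)/def2-SVP: this step's barrier moves by -0.9 kcal/mol between the two. That move has a median of -0.5 kcal/mol in its class (219 steps computed alike) and runs from -1.0 kcal/mol to -0.2 kcal/mol in eight of ten: this step lies inside that span. The class's median move, -0.5 kcal/mol, is small: what counts on a next step of this class computed alike is the allowance: the barrier at B3LYP/def2-SVP with the median added came within 0.5 kcal/mol of the barrier at B3LYP-D3(BJ)/def2-SVP in eight of ten or more of these steps. For this step the sum is 31.7 kcal/mol and the barrier at B3LYP-D3(BJ)/def2-SVP 31.3 kcal/mol: 0.4 kcal/mol apart, within the allowance.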